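In the diene `CO[C:4]([CH:9]=[CH2:8])=[CH2:5]`, a methoxy group sits on C4, which lies between the methylene end C5 and the vinyl unit made of C9 and C8. In the second molecule, `O=C1OC[CH:3]=[CH:2]1`, the ring double bond joins C2, which is attached to the lactone carbonyl carbon, and C3, which is attached to the ring methylene group next to oxygen. The new bonds C8-C2 and C5-C3 form, so the product `COC1=CC[C@H]2C(=O)OC[C@H]2C1` is a cyclohexene fused to the lactone ring. At the transition state the reacting atoms make a ring of six atoms, and the arrangement is exo.

The forecaster reasoned that the methoxy group pushes electron density into the diene and that the ester carbonyl draws it out of the lactone double bond. It thought that this polarisation should help the addition without making it especially easy, and it guessed the barrier from what neutral pairs of this sort would usually need. For the reaction energy, the forecaster argued that exchanging two pi bonds for two sigma bonds should release a great deal of energy. It expected some penalty from the fused bicyclic frame and from the lost conjugation of the lactone double bond.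

For all energies that come next, the level is ωB97M-V/def2-TZVP//B3LYP-D3(BJ)/def2-SVP in the gas phase and the energies are given in electronic energy, unless something else is named; a barrier is counted from the separated molecules. The saddle point stands at a barrier of 22.3 kcal/mol in electronic energy above the separated molecules at ωB97M-V/def2-TZVP//B3LYP-D3(BJ)/def2-SVP in the gas phase. On this height, the blind forecast of 19.0 kcal/mol for the barrier in electronic energy above the separated molecules at ωB97M-V/def2-TZVP//B3LYP-D3(BJ)/def2-SVP in the gas phase was 3.3 kcal/mol too low. The product side lies at a -44.0 kcal/mol reaction energy in electronic energy between the separate, relaxed molecules of the two sides at ωB97M-V/def2-TZVP//B3LYP-D3(BJ)/def2-SVP in the gas phase. The blind forecast of -37.0 kcal/mol for the reaction energy in electronic energy between the separate, relaxed molecules of the two sides at ωB97M-V/def2-TZVP//B3LYP-D3(BJ)/def2-SVP in the gas phase was 7.0 kcal/mol too high.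

The same saddle point carries other numbers once the kind of energy is changed. Zero-point energy is the vibrational energy that a molecule keeps even in its lowest vibrational state. With it included, the calculation has a barrier of 24.0 kcal/mol in electronic energy with zero-point energy above the separated molecules at ωB97M-V/def2-TZVP//B3LYP-D3(BJ)/def2-SVP in the gas phase. The thermal terms then lead to a barrier of 23.3 kcal/mol in enthalpy above the separated molecules at ωB97M-V/def2-TZVP//B3LYP-D3(BJ)/def2-SVP in the gas phase. The next kind is a barrier of 37.0 kcal/mol in free energy (harmonic, 1 atm) above the separated molecules at ωB97M-V/def2-TZVP//B3LYP-D3(BJ)/def2-SVP in the gas phase. A different handling of the low modes yields a barrier of 37.5 kcal/mol in free energy (low modes after Grimme, 1 atm) above the separated molecules at ωB97M-V/def2-TZVP//B3LYP-D3(BJ)/def2-SVP in the gas phase. With the other standard state this becomes a barrier of 35.6 kcal/mol in free energy (low modes after Grimme, 1 M) above the separated molecules at ωB97M-V/def2-TZVP//B3LYP-D3(BJ)/def2-SVP in the gas phase.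

The level of theory is the remaining variable: keeping the structures of the saddle point and of the minima on both sides as B3LYP-D3(BJ)/def2-SVP gave them, the barrier in electronic energy above the separated molecules in the gas phase is 15.3 kcal/mol at B3LYP-D3(BJ)/def2-SVP, 18.9 kcal/mol at B3LYP-D3(BJ)/def2-TZVP, 21.6 kcal/mol at M06-2X/def2-TZVP, 19.3 kcal/mol at ωB97X-D/def2-SVP and 22.3 kcal/mol at ωB97M-V/def2-TZVP. Against the level of the geometry itself, going from B3LYP-D3(BJ)/def2-SVP to B3LYP-D3(BJ)/def2-TZVP//B3LYP-D3(BJ)/def2-SVP, in electronic energy in the gas phase, raises the barrier, counted from the separated molecules, by 3.6 kcal/mol. With another functional, going from B3LYP-D3(BJ)/def2-SVP to M06-2X/def2-TZVP//B3LYP-D3(BJ)/def2-SVP, in electronic energy in the gas phase, raises the barrier, counted from the separated molecules, by 6.3 kcal/mol. In the basis set of the geometry, going from B3LYP-D3(BJ)/def2-SVP to ωB97X-D/def2-SVP//B3LYP-D3(BJ)/def2-SVP, in electronic energy in the gas phase, raises the barrier, counted from the separated molecules, by 4.0 kcal/mol.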